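Look at the two molecules as drawn before you think of any energy. The diene is `[CH2:7]=[CH:8][C:5](=[CH2:9])C`, with a methyl group on C5 and two methylene ends, C7 and C9. Its partner is `[CH2:6]=[C:2](Cl)C=O`, where C2 carries both a chlorine atom and the aldehyde group, and C6 is a plain methylene end. What has to happen? C7-C6 forms and C9-C2 forms, and the product `C[C:5]1=[CH:8][CH2:7][CH2:6][C@@:2](Cl)(C=O)[CH2:9]1` holds a six-membered ring. Inside the diene, C8-C5 rises to a double bond, while C7-C8 drops to a single bond, and C5-C9 drops to a single bond. In the other partner, C6-C2 drops to a single bond. At the transition state the reacting atoms form a ring of six atoms, in the endo shape, with the aldehyde's carbonyl group s-cis to the C6-C2 double bond.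

How high would you place the saddle point with no computer at hand? The forecaster reasoned that a methyl-bearing diene should count as moderately activated and the aldehyde-bearing alkene as strongly activated. It reasoned that the endo, s-cis arrangement should take a little off the barrier. For the reaction energy, the forecaster thought of the trade of two pi bonds for two sigma bonds, and it expected the quaternary centre at C2 to take back part of the release.

Now you need a convention: barriers are counted from the separated molecules; unless something else is named they are given in electronic energy, in the gas phase, at ωB97M-V/def2-TZVP//B3LYP-D3(BJ)/def2-SVP. For this cycloaddition the calculation finds a barrier in electronic energy above the separated molecules at ωB97M-V/def2-TZVP//B3LYP-D3(BJ)/def2-SVP in the gas phase that comes to 15.1 kcal/mol. On that height, the blind forecast of 15.0 kcal/mol for the barrier in electronic energy above the separated molecules at ωB97M-V/def2-TZVP//B3LYP-D3(BJ)/def2-SVP in the gas phase was 0.1 kcal/mol too low, which counts as a hit. The blind forecast of -38.0 kcal/mol for the reaction energy in electronic energy between the separate, relaxed molecules of the two sides at ωB97M-V/def2-TZVP//B3LYP-D3(BJ)/def2-SVP in the gas phase was 11.3 kcal/mol too high.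

Is that the only number this saddle point can carry? Keep the geometries and change the method: the barrier in electronic energy above the separated molecules in the gas phase, always with the saddle point and the minima on both sides as optimised at B3LYP-D3(BJ)/def2-SVP, comes to 6.9 kcal/mol at B3LYP-D3(BJ)/def2-SVP, 11.8 kcal/mol at M06-2X/6-311+G(d,p), 5.0 kcal/mol at PBE0-D3(BJ)/def2-SVP, 8.0 kcal/mol at PBE0-D3(BJ)/def2-TZVP and 15.1 kcal/mol at ωB97M-V/def2-TZVP. Each can be stated as a shift. Set against B3LYP-D3(BJ)/def2-SVP, M06-2X/6-311+G(d,p)//B3LYP-D3(BJ)/def2-SVP raises the barrier, counted from the separated molecules, by 4.8 kcal/mol, both in electronic energy in the gas phase. Set against B3LYP-D3(BJ)/def2-SVP, PBE0-D3(BJ)/def2-SVP//B3LYP-D3(BJ)/def2-SVP lowers the barrier, counted from the separated molecules, by 1.9 kcal/mol, both in electronic energy in the gas phase. With the other basis, set against B3LYP-D3(BJ)/def2-SVP, PBE0-D3(BJ)/def2-TZVP//B3LYP-D3(BJ)/def2-SVP raises the barrier, counted from the separated molecules, by 1.1 kcal/mol, both in electronic energy in the gas phase.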